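In `C=[N:9][C:3](=O)[NH:7][C:5](=C)C>>C=[N:9][C:5](=C)C.O=[C:3]=[NH:7]`, N7-C5 and C3-N9 have to break and C5-N9 has to form. A carbon-nitrogen bond forms, two carbon-nitrogen bonds break and a carbon-nitrogen single bond becomes a double bond: this pattern the step shares with the other members of its class, steps that start from one molecule, all from a public data set, all recomputed alike. In the steps of one class the same bonds change and the same ones share an atom; the members have at most 10 non-hydrogen atoms.

What is the reactant? It is one open chain with no ring as drawn. Within it stands C3, a carbonyl carbon bonded to its oxygen and to two nitrogens, N7 and N9.

What sits on those nitrogens? N9 carries a methylene end through a double bond and has C3 as its one other neighbour. N7 carries one hydrogen and links C3 to C5.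

What sits on C5? A methyl group and a second methylene end, the latter held by a double bond. In the chain, C3 and N7 stand between C5 and N9.

Which atoms react? C3, N7, C5 and N9 are the reacting atoms, and at the saddle point they form a ring of four atoms.

What comes out? Two molecules. One, `C=[N:9][C:5](=C)C`, has N9 on C5 in the place of N7, joined by a new single bond. In the other, `[NH:7]=[C:3]=O`, C3 stands between oxygen and N7, and N7-C3 rises to a double bond.

Electronic energies in the gas phase, barriers from the minimum at the reactant end of the path; both levels on geometries from B3LYP-D3(BJ)/def2-SVP.

-1.3 kcal/mol: by so much this step's barrier moves from M06-2X/def2-TZVP, 64.2 kcal/mol, to ωB97M-V/def2-TZVP, 62.9 kcal/mol. Of its class 162 steps are computed alike: for them that move has a median of -1.2 kcal/mol, and eight of ten lie between -1.9 kcal/mol and -0.5 kcal/mol: this step lies inside that span. For a next step computed alike expect the barrier at ωB97M-V/def2-TZVP within 0.7 kcal/mol of its barrier at M06-2X/def2-TZVP plus the class's median: of the steps counted, eight of ten or more bear that out. If nothing is added, this step's barrier at M06-2X/def2-TZVP is 1.3 kcal/mol off the one at ωB97M-V/def2-TZVP; adding the median gives 63.0 kcal/mol and leaves 0.1 kcal/mol: within the allowance. The 162 steps counted include this step.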